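Let me start with what is drawn. `C[C:5](=[O:3])O` has a carbon, C5, that carries a methyl group, a hydroxyl group and a double bond to O3. `[NH2:4][CH:1]=O` has a carbon, C1, that carries an oxygen, the hydrogen H1 and the nitrogen N4. N4 bears H4 and one further hydrogen. The products are `C[CH:5](O)[OH:3]` and `[NH:4]=[C:1]=O`. I compare the two sides atom by atom. H1 ends on C5. H4 ends on O3. So C5-H1 forms and O3-H4 forms. C1-H1 breaks and N4-H4 breaks. N4-C1 rises to a double bond. C5-O3 drops to a single bond. I count two bonds formed and two broken. At the saddle point the reacting atoms form a ring of six atoms: C5, H1, C1, N4, H4 and O3.

Now the geometries. The saddle point and the minima on both sides were optimised at B3LYP-D3(BJ)/def2-SVP. Every other level is a single point on that set of geometries. I have three questions. How high is the saddle point at each level? What is the reaction energy at each level? How far does each other level stand from the geometry's own level?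

Unless something else is named, an energy here is an electronic energy at B3LYP-D3(BJ)/def2-SVP in the gas phase, and a barrier is counted from the separated molecules. I begin with the geometry's own level, where the calculation gives a barrier in electronic energy above the separated molecules at B3LYP-D3(BJ)/def2-SVP in the gas phase that comes to 42.0 kcal/mol. I take the other levels one functional after another. Next in line comes a barrier in electronic energy above the separated molecules at B3LYP/def2-SVP//B3LYP-D3(BJ)/def2-SVP in the gas phase that comes to 45.7 kcal/mol. The third entry is a barrier in electronic energy above the separated molecules at M06-2X/def2-TZVP//B3LYP-D3(BJ)/def2-SVP in the gas phase that comes to 49.2 kcal/mol. I close the list with a barrier in electronic energy above the separated molecules at ωB97M-V/def2-TZVP//B3LYP-D3(BJ)/def2-SVP in the gas phase that comes to 51.2 kcal/mol.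

Now I turn to the two ends of the step, products against reactants. The geometry's own level gives a reaction energy in electronic energy between the separate, relaxed molecules of the two sides at B3LYP-D3(BJ)/def2-SVP in the gas phase that comes to 19.9 kcal/mol. Beside it I set a reaction energy in electronic energy between the separate, relaxed molecules of the two sides at B3LYP/def2-SVP//B3LYP-D3(BJ)/def2-SVP in the gas phase that comes to 20.1 kcal/mol. The third entry is a reaction energy in electronic energy between the separate, relaxed molecules of the two sides at M06-2X/def2-TZVP//B3LYP-D3(BJ)/def2-SVP in the gas phase that comes to 15.3 kcal/mol. The last is a reaction energy in electronic energy between the separate, relaxed molecules of the two sides at ωB97M-V/def2-TZVP//B3LYP-D3(BJ)/def2-SVP in the gas phase that comes to 17.5 kcal/mol.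

That leaves the third question, and I go back to the saddle point. I keep the same order of levels. In electronic energy in the gas phase, the change from B3LYP-D3(BJ)/def2-SVP to B3LYP/def2-SVP//B3LYP-D3(BJ)/def2-SVP raises the barrier, counted from the separated molecules, by 3.8 kcal/mol. On to the next name. In electronic energy in the gas phase, the change from B3LYP-D3(BJ)/def2-SVP to M06-2X/def2-TZVP//B3LYP-D3(BJ)/def2-SVP raises the barrier, counted from the separated molecules, by 7.3 kcal/mol. One level remains. In electronic energy in the gas phase, the change from B3LYP-D3(BJ)/def2-SVP to ωB97M-V/def2-TZVP//B3LYP-D3(BJ)/def2-SVP raises the barrier, counted from the separated molecules, by 9.2 kcal/mol.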